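A forecaster of this step could see the structures, the bonds that change, the level and the medium; no number of the calculation was in view. The step as drawn is `C=C[N:9]=[N+:7]=[N-:2].c1coc(C[C:5]#[CH:8])n1>>C=C[n:9]1[n:7][n:2][c:5](Cc2ncco2)[cH:8]1`. As drawn, from left to right, this step is a 1,3-dipolar cycloaddition of an azide to an alkyne. Partner A is `C=C[N:9]=[N+:7]=[N-:2]`, which bears N2, N7 and N9, and partner B is `[CH:8]#[C:5]Cc1ncco1`, which bears C5 and C8.

In the azide chain, N7 stands between N9 and N2. N9 carries the vinyl group and N2 is the terminal nitrogen. In the alkyne, C8 is the terminal carbon and bears hydrogen, while C5 is the internal carbon, joined to the methylene group that links the oxazole ring. Two bonds form, N9-C8 and N2-C5. The product holds a new five-membered ring of three nitrogens and two carbons.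

The forecaster judged the oxazole behind its methylene link to be an insulated, essentially neutral substituent. The forecaster thought that the vinyl group would conjugate weakly with the azide. A terminal alkyne without activating groups was expected to be a poor partner, so the barrier above the complex should be correspondingly demanding. The forecaster reasoned that N9 carried more electron density and would reach the unencumbered terminal carbon C8, so N9-C8 should be the shorter forming bond. N2 was expected to approach the substituted carbon C5 at a greater distance. The forecaster reasoned that a strongly stabilized product ring and a highly exothermic step would place the transition state before the midpoint of bond formation. Both forming bonds should then be distant from their final lengths. The forecaster concluded that the transition state would be early.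

For the energies, what follows is free energy (harmonic, 1 M) at B3LYP-D3(BJ)/def2-TZVP on geometries from B3LYP-D3(BJ)/def2-SVP in the gas phase, with each barrier counted from the complex of the two partners, wherever nothing else is named. Measured from the free molecules, the calculation yields a 13.8 kcal/mol barrier in electronic energy above the separated molecules at B3LYP-D3(BJ)/def2-SVP in the gas phase. The climb from the complex comes out as a 23.2 kcal/mol barrier in free energy (harmonic, 1 M) above the complex of the two partners at B3LYP-D3(BJ)/def2-TZVP//B3LYP-D3(BJ)/def2-SVP in the gas phase. The blind forecast of 26.0 kcal/mol for the barrier in free energy (harmonic, 1 M) above the complex of the two partners at B3LYP-D3(BJ)/def2-TZVP//B3LYP-D3(BJ)/def2-SVP in the gas phase proved 2.8 kcal/mol too high. The whole path carries a reaction energy of -53.3 kcal/mol in free energy (harmonic, 1 M) between the minima at the two ends of the path at B3LYP-D3(BJ)/def2-TZVP//B3LYP-D3(BJ)/def2-SVP in the gas phase.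

Bending the two molecules into their saddle-point shapes has a price: the electronic distortion energy of partner A at B3LYP-D3(BJ)/def2-SVP in the gas phase, 18.5 kcal/mol, is larger than that of partner B, 7.4 kcal/mol. Opposite this cost stands an electronic interaction energy of -12.0 kcal/mol between the two distorted partners at the transition state at B3LYP-D3(BJ)/def2-SVP in the gas phase. The frontier orbitals give a further view of the pair: the gap from the HOMO of partner A to the LUMO of partner B at B3LYP-D3(BJ)/def2-SVP, 6.3 eV, is larger than the gap from the HOMO of partner B to the LUMO of partner A at B3LYP-D3(BJ)/def2-SVP, 5.8 eV.

The geometry of the saddle point comes next. The optimised structure has N9-C8 at 2.21 Å at the transition state. The forecast of 2.17 Å for N9-C8 proved 0.04 Å too short, which counts as a hit. At the other end of the azide, the same structure has N2-C5 at 2.16 Å. The forecast of 2.28 Å for N2-C5 proved 0.12 Å too long, which counts as a hit. The closed ring then has N9-C8 at 1.37 Å at the product end of the path and N2-C5 at 1.37 Å.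

Electronic measures complete the description, and by bond order is meant the Wiberg bond order in the IAO basis, by charge the IAO charge, at B3LYP-D3(BJ)/def2-SVP. Between the two molecules, partner A has taken up 0.04 e of charge at the transition state. The forming bonds appear in the computed structure as N9-C8 with a bond order of 0.27 at the transition state and N2-C5 with a bond order of 0.29. Inside the two molecules, the structure has N7-N2 with a bond order of 2.12 and C8-C5 with a bond order of 2.54. Put on a common scale, on average the two forming bonds stand at 22% of their change in bond order. The blind forecast that the transition state would be early holds: this is an early transition state.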